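`CC1(C)Cc2nc(-c3ccc(Cl)s3)ccc2[C:5](=[O:6])C1.[RuH:4]1<-2<-3<-4<-5<-6(<-[NH2:1]CC[N]1S(=O)(c1ccc(cc1)C)=O)<-[cH]1[cH]2[c]3([cH]4[cH]5[c]16C(C)C)C`

The organic partner is a ketone: C5 carries O6 and is bonded directly to a pyridine ring, within a carbocycle fused to that pyridine, and a chlorothiophene sits on the pyridine beside its ring nitrogen. The ketone meets a ruthenium catalyst built around Ru4, and the whole step reads like this: `CC1(C)Cc2nc(-c3ccc(Cl)s3)ccc2[C:5](=[O:6])C1.[RuH:4]1<-2<-3<-4<-5<-6(<-[NH2:1]CC[N]1S(=O)(c1ccc(cc1)C)=O)<-[cH]1[cH]2[c]3([cH]4[cH]5[c]16C(C)C)C>>CC1(C)Cc2nc(-c3ccc(Cl)s3)ccc2[C@H:5]([OH:6])C1.[Ru:4]1<-2<-3<-4<-5<-6(<-[cH]7[cH]2[c]3([cH]4[cH]6[c]75C(C)C)C)[NH:1]CC[N]1S(c1ccc(cc1)C)(=O)=O`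

The drawing shows a transfer of two hydrogens, one from ruthenium and one from nitrogen, to a carbonyl group. The two molecules make up one complex at the start and at the end. A neural network potential named OrbMol v2 gave structures and energies. Now look at the metal. The ligands of Ru4 at the start include cymene and a tosylated ethylenediamine, with H4 on Ru4 and H1 on N1. An arrow in the drawing shows a ligand atom that lends electrons to the metal, and arrows from neighbouring carbons stand for one side-on hold. By the drawing, C5-H4 and O6-H1 form while Ru4-H4 and N1-H1 break. The product is an alcohol with one configuration drawn at C5, and Ru4 keeps N1 as an amido nitrogen.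

The drawing leaves some things open. Which way does the aromatic ring on C5 lie against the catalyst? Do the hydrogens travel as one event, or does H4 go first?

The aromatic ring on C5 faces the ring ligand of Ru4, and the opposite arrangement was not computed. Bond lengths at the start and the end are left out, as too few were checked. The hydride still bridges metal and carbon at the transition state, nearer to carbon, while the proton is on the move. Take the hydride path from Ru4 through H4 to C5: Ru4-H4 is 1.99 Å at the saddle, and C5-H4 reads 1.21 Å at the saddle. Then take the proton between N1 and O6: N1-H1 reads 1.18 Å at the transition state, and O6-H1 measures 1.32 Å in the transition state. The carbonyl and the metal's nitrogen link read as follows: O6-C5 is 1.33 Å in the transition state, and Ru4-N1 measures 2.09 Å in the transition state. Each hydrogen also has its own angle: the angle Ru4-H4-C5 is 148° at the saddle point, and at the transition state the angle N1-H1-O6 comes to 168°. A stop on the way, at an ion pair in which only the hydride has moved, is not ruled out by this method, and it would mean a second saddle point.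

Now for the energies. OrbMol v2 was fitted to ωB97M-V/def2-TZVPD; a small network taught at this level on like steps corrected the electronic energies. Electronic energies include no zero-point energy, and a hydrogen moves in this step. Values are gas-phase electronic energy, counted from the first minimum. The climb to the top of the path takes a 20.2 kcal/mol barrier. The barrier starts from one conformer and arrangement of the partners, and a lower one is not ruled out. Counted from the start, the final form is 8.0 kcal/mol higher, leaving 12.2 kcal/mol for the reverse step.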